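`C[NH:2][C:1]#N.NC[N:5]=[CH2:7]`

The bonds to be made and broken join the labelled atoms C7, N2, N5 and C1 in `C[NH:2][C:1]#N.NC[N:5]=[CH2:7]>>C[NH:2][CH2:7][N:5](CN)[C:1]#N`. In this step, as in every member of its class, two carbon-nitrogen bonds form, a carbon-nitrogen bond breaks and a carbon-nitrogen double bond becomes a single bond; the members are steps that start from two molecules, all from a public data set and recomputed here. The class takes in which changing bonds share an atom and leaves out all else in a structure; in size the members go up to 10 non-hydrogen atoms.

One molecule, `C[NH:2][C:1]#N`, is methylcyanamide. Its N2 carries a methyl group, one hydrogen and the cyano carbon C1, and C1 is triple-bonded to the unlabelled cyano nitrogen. The other molecule, `[CH2:7]=[N:5]CN`, is an imine. Its C7 is a methylene end with two hydrogens, double-bonded to N5, and N5 also carries an aminomethyl group, a methylene carbon bearing a primary amino group. Neither molecule has a formal charge. Two new bonds are needed. C7-N2 forms, between the methylene end of the imine and the nitrogen that carries the methyl group. N5-C1 forms, between the imine nitrogen and the cyano carbon. N2-C1 breaks, and this is the bond that ties the cyano group to the methyl-bearing nitrogen. C7-N5 drops to a single bond. At the saddle point the reacting atoms form a ring of four atoms. New in the product, `C[NH:2][CH2:7][N:5]([C:1]#N)CN`, are the bonds C7-N2 and N5-C1: N2 now bears the methyl group, its hydrogen and C7, C7 is a methylene link between N2 and N5, and N5 bears C7, the aminomethyl group and the cyano group.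

Both barriers count from the separated molecules, at B3LYP-D3(BJ)/def2-SVP, with geometries and harmonic frequencies of that level, as ideal gases at 298.15 K and 1 atm each; in this class two molecules meet at the saddle point. To the electronic barrier are added the changes in zero-point energy and thermal enthalpy and the entropy term, which is minus the temperature times the change in entropy. This step's barrier: 43.8 kcal/mol in electronic energy, 58.1 kcal/mol in free energy; the correction is +14.3 kcal/mol. Taken alone the entropy term amounts to +13.8 kcal/mol; joining two freely moving molecules into one unit at the saddle point trades translation and rotation for vibration. The class is counted over 102 steps: their median correction is +13.9 kcal/mol, and four in five of them fall between +12.0 kcal/mol and +15.1 kcal/mol; the step told here lies inside that range. To estimate a further step of this class, add 13.9 kcal/mol to its electronic barrier and expect to be within 1.9 kcal/mol, as for at least four in five counted steps. Here: 57.7 kcal/mol by the sum, 58.1 kcal/mol by the calculation: 0.4 kcal/mol apart, inside the margin.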